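Start with the groups at the reacting atoms, and you will find them all in the drawing: `CC(C)c1cc[n:5]cc1.C[C:8](=[O:2])[O:4][OH:6]>>CC(C)c1cc[n+:5]([O-:6])cc1.C[C:8]([OH:2])=[O:4]`. As drawn, from left to right, this step is an oxidation of a pyridine at nitrogen to its N-oxide by a peracid. What does each molecule bring? On the left you have a pyridine whose ring nitrogen, N5, has two ring carbons as neighbours and carries no formal charge; an isopropyl group stands on the ring carbon opposite N5. Beside it you have peracetic acid, with a methyl group on the carbonyl carbon C8, O2 doubly bonded to C8 and O4 singly bonded to it. O4 is joined in turn to O6, and O6 carries H6. What do you find on the right? The pyridine has become its oxide, with a formal plus charge on N5 and a formal minus charge on O6. Its partner is acetic acid, in which O2 is now the hydroxyl oxygen. Which bonds are new? N5-O6 forms and H6-O2 forms. Which bonds are gone? O6-O4 breaks and O6-H6 breaks. And at C8? O4-C8 rises to a double bond and C8-O2 drops to a single bond. Each reaction energy is taken between the separate, relaxed molecules of the two sides; the energies are electronic, in the gas phase; both levels are run on one set of geometries, from B3LYP-D3(BJ)/def2-SVP. The reaction energy of this step is -25.4 kcal/mol at B3LYP-D3(BJ)/def2-SVP, -24.5 kcal/mol at B3LYP-D3(BJ)/def2-TZVP; that is a shift of +0.9 kcal/mol. For this class (58 counted steps), the median shift is +0.9 kcal/mol, with eight of ten between +0.8 kcal/mol and +1.5 kcal/mol; among those counted, this step lies inside that span. With a further step of this class in hand, add 0.9 kcal/mol to its reaction energy at B3LYP-D3(BJ)/def2-SVP to estimate the one at B3LYP-D3(BJ)/def2-TZVP, allowing 0.6 kcal/mol, that span's farthest reach from its median; it is the shift's spread that the margin measures: how near either level comes to the true value is another matter. On this step -25.4 kcal/mol plus 0.9 kcal/mol gives -24.5 kcal/mol, which is the value computed at B3LYP-D3(BJ)/def2-TZVP to the tenth.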